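A: Start with the drawing. The hydrogen member is `C[C@@:3]12CC[C@@H:6]([CH:9]=[N:4]1)[N:1]=[N:2]2>>C[C:3]1=[N:4][CH:9]=[CH:6]CC1.[N:1]#[N:2]`. C3 carries a methyl group, C6 carries a hydrogen, and these two carbons are joined by three bridges of two atoms each. C3-N2 and N1-C6 break, N1-N2 rises to a triple bond, and dinitrogen leaves. In the remaining ring, C3-N4 rises to a double bond, C9-N4 drops to a single bond, and C6-C9 rises to a double bond.

B: And the partner?

A: The carbamoyl member is `C[C@@:3]12[N:4]=[CH:9][C@@H:6](C[C@@H]1C(N)=O)[N:1]=[N:2]2`. It has the same skeleton, with a carbamoyl group on the ring carbon next to C3. One methylene stands between that carbon and C6. In the hydrogen member, that same carbon carries hydrogen alone.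

B: So the group stands next to a reacting atom, and its own carbon changes no bond as drawn. What would one expect from that position?

A: The forecaster reasoned that the group would act through its inductive pull. That pull should mildly destabilise C3 as it loses a bond, and that would add slightly to the barrier. The forecaster also reasoned that an amide hydrogen could touch N2 in the reactant, and that the contact would weaken as N2 swings away. Both effects were expected to be weak with the group so remote. The forecaster expected the hydrogen member to have the lower barrier, and it guessed a figure for the gap.

The level is ωB97M-V/def2-TZVP//B3LYP-D3(BJ)/def2-SVP in the gas phase and the energies are given in electronic energy, unless something else is named; a barrier is counted from the reactant at its lowest located minimum. As to the two barriers, the blind forecast that the hydrogen member would have the lower barrier holds: the barrier in electronic energy above the reactant at its lowest located minimum at ωB97M-V/def2-TZVP//B3LYP-D3(BJ)/def2-SVP in the gas phase for the carbamoyl member, 12.0 kcal/mol, is higher than that for the hydrogen member, 10.8 kcal/mol. The blind forecast of 1.5 kcal/mol for the gap by which the hydrogen member would lie below the other, both barriers taken in electronic energy above the reactant at its lowest located minimum at ωB97M-V/def2-TZVP//B3LYP-D3(BJ)/def2-SVP in the gas phase, came out 0.3 kcal/mol too large, which counts as a hit.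

B: State the gap itself.

A: In the calculation, the barrier in electronic energy above the reactant at its lowest located minimum at ωB97M-V/def2-TZVP//B3LYP-D3(BJ)/def2-SVP in the gas phase of the carbamoyl member lies 1.2 kcal/mol above that of the hydrogen member.

B: Now the transition states. The group stands next to C3, and the bond to ask about is C3-N2, then its partner N1-C6. What does each member show?

A: By bond order is meant the Wiberg bond order in the IAO basis, by charge the IAO charge, at B3LYP-D3(BJ)/def2-SVP. C3-N2 and N1-C6 are about equally far along at the transition state of the carbamoyl member. N1-C6 and C3-N2 are about equally far along at the transition state of the hydrogen member. Along the path, the transition state is early in both members.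

B: What about the atoms at the breaking bonds?

A: On the computed charges, the charge on N2 at the transition state of the carbamoyl member, -0.11 e, is more negative than that at the transition state of the hydrogen member, -0.08 e. For the remaining measures, the two members are about the same in the mean share of their change in bond order that the two breaking bonds have made, the charge on C3, the charge on N1, the charge on C6 and the synchronicity, all at the transition state.

B: Where does the step end?

A: At the far side of the step, the reaction energy in electronic energy between the separate, relaxed molecules of the two sides at ωB97M-V/def2-TZVP//B3LYP-D3(BJ)/def2-SVP in the gas phase for the hydrogen member, -34.3 kcal/mol, and that for the carbamoyl member, -35.3 kcal/mol, are about the same.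

B: And the barriers from the geometry calculation alone?

A: There, the barrier in electronic energy above the reactant at its lowest located minimum at B3LYP-D3(BJ)/def2-SVP in the gas phase for the carbamoyl member, 8.3 kcal/mol, is higher than that for the hydrogen member, 7.1 kcal/mol.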